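The starting material, `CO[C:7]1=[N:4][C@H:2](c2cccc([N+](=O)[O-])c2)[CH2:6]1`, is built on a four-membered ring that holds one nitrogen. A methoxy group stands on C7, which also carries the double bond to N4. C2 bears one hydrogen and a phenyl ring with a nitro group in the meta position, and C6 is a plain methylene. With labels on the reacting atoms, the step is `CO[C:7]1=[N:4][C@H:2](c2cccc([N+](=O)[O-])c2)[CH2:6]1>>CO[C:7](/[N:4]=[CH:2]\c1cccc([N+](=O)[O-])c1)=[CH2:6]`.

The step drawn here, read from left to right, is a four-electron ring opening of a 1-azetine.

Comparing the two sides, C6-C2 breaks. C6-C7 rises to a double bond, N4-C2 rises to a double bond, and C7-N4 drops to a single bond. The drawing leaves several matters open. How long is the breaking bond at the top of the path? Do the double bonds take shape while it is still breaking, or does one change run ahead of the others? Does either end of the breaking bond pick up charge? And how much energy does all this take?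

The saddle point between the two structures has a single imaginary frequency of 566i cm-1. The ring bond starts with C6-C2 measuring 1.57 Å at the reactant end of the path, and the saddle point has C6-C2 measuring 2.23 Å at the transition state.

The charges are IAO charges and the bond orders are of Wiberg's kind, in the IAO basis. The bonds in play show a bond order of 0.49 for C6-C2 at the transition state, a bond order of 1.26 for C6-C7 and a bond order of 1.32 for N4-C2. Alongside these stands a bond order of 1.45 for C7-N4. As for the one bond that breaks, C6-C2 has made 51% of its change in bond order.

Now the charge at the two ends of that bond. The methylene end shows C6 with a charge of -0.29 e at the reactant end of the path and C6 with a charge of -0.37 e at the transition state. The end carrying the aryl ring shows C2 with a charge of 0.02 e at the reactant end of the path and C2 with a charge of 0.07 e at the transition state.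

Where does this structure lie between the ring and the open chain? In the calculation, the transition state is central, and along the path the bonds change in one stage.

That leaves the energy. What follows is electronic energy with zero-point energy at B3LYP-D3(BJ)/def2-SVP in the gas phase wherever nothing else is named, with each barrier counted from the reactant at its lowest located minimum. The climb to the saddle point comes out as a barrier of 34.7 kcal/mol in electronic energy with zero-point energy above the reactant at its lowest located minimum at B3LYP-D3(BJ)/def2-SVP in the gas phase. The step ends with a 1.5 kcal/mol reaction energy in electronic energy with zero-point energy between the separate, relaxed molecules of the two sides at B3LYP-D3(BJ)/def2-SVP in the gas phase.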